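The bonds to be made and broken stand in the labels of `[BH3-:3][NH3+:1].COC(C[CH:4]=[O:7])OC>>[BH2:3][NH2:1].COC(C[CH2:4][OH:7])OC`: H1-O7 forms, H3-C4 forms, H1-N1 breaks and B3-H3 breaks. On the left stands ammonia borane, `[BH3-:3][NH3+:1]`, in which B3 carries three hydrogens, among them H3, and N1 carries three hydrogens, among them H1. B3 bears the formal negative charge and N1 the formal positive charge. Its partner, `COC(C[CH:4]=[O:7])OC`, is an aldehyde: C4 carries one hydrogen and a double bond to O7, and the methylene group on C4 is bonded to a carbon with two methoxy groups. That methoxy-bearing carbon is untouched by all the changes drawn. Two hydrogens change their places: H3 passes from B3 to C4, and H1 passes from N1 to O7. C4-O7 drops to a single bond. On the right, the aldehyde has become the alcohol `COC(C[CH2:4][OH:7])OC`, in which C4 carries two hydrogens and O7 carries the former H1. The other product, `[BH2:3][NH2:1]`, keeps B3 and N1 bonded to each other, with two hydrogens on each and no formal charges left. Each partner changes at two heavy atoms: B3 and N1 in the one, C4 and O7 in the other. All of these changes belong to one step, with one saddle point between the complex of the two molecules and the products. How high does that saddle point stand above the complex? Energies are electronic, at B3LYP-D3(BJ)/def2-SVP; the barrier is counted from the complex of the two partners; each number in a solvent rests on single points at the gas-phase geometries and is set against the gas phase; 0.5 kcal/mol or less counts as about the same. The calculation gives the step a barrier of 11.1 kcal/mol in the gas phase. The two reactants and the two products hold the same atoms, with none gained or lost. In the conductor-like model acetonitrile raises the barrier by 3.3 kcal/mol and toluene raises it by 1.9 kcal/mol. The two methoxy groups stay on their carbon in the alcohol as drawn. In SMD acetonitrile raises the barrier by 5.0 kcal/mol and toluene raises it by 2.3 kcal/mol. Between the conductor-like model and SMD the barrier differs most for acetonitrile: by 1.7 kcal/mol, SMD's being the higher. The charges are IAO charges. The named atoms are N1 and B3 of ammonia borane, C4 and O7 of the aldehyde group, and the hydrogens H3 on B3 and H1 on N1; at them H1-O7 forms, H3-C4 forms, H1-N1 breaks, B3-H3 breaks and C4-O7 drops to a single bond. At the transition state the named atoms bear 0.14 e less charge, signs aside, than at the reactant end of the path. Of every 100 steps computed alike whose named atoms bear over 0.10 e less charge, signs aside, at the transition state, acetonitrile in the conductor-like model lowers the barrier in 31, leaves it about the same in 36 and raises it in 33: this step is one of the 33 with the higher barrier; in SMD acetonitrile raises this step's barrier.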